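Start with the groups as drawn in `C[O:3][CH2:5]/[CH:8]=[CH:7]/O>>C[O:3][CH:7](O)[CH:8]=[CH2:5]`: C7 carries a hydroxyl group and one hydrogen and is doubly bonded to C8, while C5, a methylene carbon next to C8, carries O3, the oxygen of a methoxy group. The steps of one class all share one pattern of changing bonds between the same elements; in this step a carbon-oxygen bond forms, a carbon-oxygen bond breaks, a carbon-carbon single bond becomes a double bond and a carbon-carbon double bond becomes a single bond; the members are steps that start from one molecule, taken from two public data sets and computed anew. In the steps of one class the same bonds change and the same ones share an atom; the members have at most 10 non-hydrogen atoms. What, then, is the reactant? It is one molecule, an enol at its C7 end and a methyl ether at its C5 end, with one carbon, C8, between the two carbons that O3 deals with. What does O3 do? It changes its carbon partner: C5-O3 breaks and C7-O3 forms. And the carbon chain? C7-C8 drops to a single bond, and C5-C8 rises to a double bond. At the saddle point, O3, C5, C8 and C7 form a ring of four atoms. What is new in the product, an isomer of the reactant? C7 is now a hemiacetal carbon: it bears O3, the hydroxyl group and one hydrogen. C5 is now a methylene end, doubly bonded to C8, which bears one hydrogen and is singly bonded to C7. The two barriers are taken from the minimum at the reactant end of the path; one level serves throughout, B3LYP-D3(BJ)/def2-SVP, for geometries and harmonic frequencies too; free energies are for an ideal gas at 1 atm, 298.15 K; in this class one molecule passes through the saddle point. A free energy of activation holds more than the electronic barrier: the changes in zero-point energy and thermal enthalpy, and the entropy change times minus the temperature. This step's barrier goes from 58.0 kcal/mol in electronic energy to 54.9 kcal/mol in free energy: by -3.1 kcal/mol. The entropy term alone comes to -0.4 kcal/mol: a single molecule keeps its translation and nearly all its rotation on the way to the saddle point. -2.2 kcal/mol is the median correction over 284 of the class's steps, and -3.3 kcal/mol to -0.7 kcal/mol holds four in five of them; the step told here lies inside that range. With only the electronic barrier of a further step in hand: take off 2.2 kcal/mol, keep 1.5 kcal/mol as margin; at least four of five counted steps lay inside. 58.0 kcal/mol less 2.2 kcal/mol leaves 55.8 kcal/mol; computed: 54.9 kcal/mol; the gap, 0.9 kcal/mol, lies inside the margin.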